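The forecaster could see the two drawn structures, `[CH2:8]=[C:7]([O:9][CH2:5]/[CH:2]=[CH:1]/C#N)N(C)C` and `C=C[C@H](C#N)CC(=O)N(C)C`, the list of bonds that change, and the chair ring of six reacting atoms. It could see no energy, no distance and no bond order.

What do the drawings alone say? C8 is the methylene end of a double bond to C7, and C7 carries both the dimethylamino group and O9. O9 is tied to C5, C5 to C2, and C2 is doubly bonded to C1, which bears the cyano group. C8-C1 forms and O9-C5 breaks. In the product C7-O9 rises to a double bond, as does C5-C2, while C8-C7 drops to a single bond, and so does C2-C1.

How high did the forecaster think the climb would be? The forecaster reasoned that the dimethylamino group on C7 would support positive character growing at C7 as the carbon-oxygen bond gives way. It reasoned that the cyano group on C1 would take up the electron density arriving there with the new bond. The forecaster concluded that the two groups should bring the barrier below that of an allyl vinyl ether without substituents.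

What did it picture for the geometry? The forecaster argued that the amino group would stretch the breaking bond, and that the cyano group would hold back the closing of the new carbon-carbon bond. Both distances were therefore expected to be long. The forecaster judged that one bond would be roughly midway through breaking, and that the other would be only partly made, so that the saddle point should lie in the middle of the path.

Now the calculated geometry. The path runs in one stage, and the saddle point carries a single imaginary frequency of 479i cm-1. The optimised structure has C8-C1 measuring 2.38 Å at the transition state, against C8-C1 measuring 1.55 Å at the product end of the path. On this distance, the blind forecast of 2.35 Å for C8-C1 at the transition state was 0.03 Å too short, which counts as a hit.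

The other bond of the pair is the carbon-oxygen bond. It starts with O9-C5 measuring 1.43 Å at the reactant end of the path, and the saddle point shows O9-C5 measuring 1.87 Å at the transition state. The forecast of 2.05 Å for O9-C5 was 0.18 Å too long.

How high is the saddle point? For the energies, the level is PBE0-D3(BJ)/def2-TZVP//B3LYP-D3(BJ)/def2-SVP in the gas phase and the energies are given in electronic energy, unless something else is named; a barrier is counted from the reactant at its lowest located minimum. The calculation finds a barrier of 22.8 kcal/mol in electronic energy above the reactant at its lowest located minimum at PBE0-D3(BJ)/def2-TZVP//B3LYP-D3(BJ)/def2-SVP in the gas phase. As for the height, the blind forecast of 20.0 kcal/mol for the barrier in electronic energy above the reactant at its lowest located minimum at PBE0-D3(BJ)/def2-TZVP//B3LYP-D3(BJ)/def2-SVP in the gas phase was 2.8 kcal/mol too low. The step as a whole comes with a -31.0 kcal/mol reaction energy in electronic energy between the separate, relaxed molecules of the two sides at PBE0-D3(BJ)/def2-TZVP//B3LYP-D3(BJ)/def2-SVP in the gas phase.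

Where on the path does the saddle point stand? A word on the measure: the bond orders are of Wiberg's kind, in the IAO basis and the charges are IAO charges, at B3LYP-D3(BJ)/def2-SVP. By that measure C8-C1 has made 30% of its change in bond order at the transition state, and O9-C5 has made 49% of its change in bond order. For the pair, on average the two forming and breaking bonds stand at 40% of their change in bond order. Concerning the position, the blind forecast that the transition state would be central does not hold: the saddle point is early.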